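Groups at the reacting atoms can be read from the drawn reaction, `C[C:9]#[N+:6][CH2-:3].C[C:2]#[C:8]c1cccc(C#N)c1>>C[C:9]1=[N:6][CH2:3][C:8](c2cccc(C#N)c2)=[C:2]1C`: a methyl group on C9 and two hydrogens on C3 in the nitrile ylide, a methyl group on C2 and an aryl ring on C8 in the alkyne. As drawn, from left to right, this step is a 1,3-dipolar cycloaddition of a nitrile ylide to an alkyne. In the ylide, the atoms C9, N6 and C3 form an open chain: a triple bond joins C9 to N6, a single bond joins N6 to C3, N6 carries the formal positive charge and C3 the formal negative charge. The alkyne has its triple bond between C2 and C8, and its aryl ring carries a cyano group meta to C8. Two bonds form: C9-C2 links the methyl-bearing carbons of the two reactants, and C3-C8 links the methylene carbon to the aryl-bearing alkyne carbon. C2-C8 drops to a double bond, and the carbon-nitrogen triple bond of the ylide likewise becomes a double bond. The product `C[C:9]1=[N:6][CH2:3][C:8](c2cccc(C#N)c2)=[C:2]1C` is uncharged and holds a new five-membered ring containing one nitrogen. In that ring C3 stands as a methylene group between N6 and C8, C8 bears the aryl ring, and C2 and C9 each bear a methyl group. On geometries from B3LYP-D3(BJ)/def2-SVP throughout: electronic energies in the gas phase, with barriers from the separated molecules. From B3LYP/def2-SVP to B3LYP-D3(BJ)/def2-SVP this step's barrier goes from 12.6 kcal/mol to 5.2 kcal/mol: by -7.4 kcal/mol. Its class, 143 steps computed alike, has a median of -6.3 kcal/mol for that change, with eight of ten from -9.1 kcal/mol to -5.2 kcal/mol: this step lies inside that span. An estimate for a next step of the class computed alike: its barrier at B3LYP/def2-SVP and the class's median on top, 2.8 kcal/mol either way, for the barrier at B3LYP-D3(BJ)/def2-SVP; eight of ten or more of the counted steps bear that out. Left as it stands, this step's 12.6 kcal/mol at B3LYP/def2-SVP lies 7.4 kcal/mol from its barrier at B3LYP-D3(BJ)/def2-SVP; once the median is added the distance is 1.1 kcal/mol (the sum: 6.3 kcal/mol): within the allowance. This step is itself among the 143 steps counted.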